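Student: How does this step run, bond by bond: `F[C:2]F.C[C:7](C)=[CH:9]c1ccoc1>>C[C:7]1(C)[C:2](F)(F)[C@H:9]1c1ccoc1`?

Tutor: Let us begin with what sits on the reacting atoms. C2 carries two fluorine atoms and nothing else. C7 carries two methyl groups. Its neighbour C9 carries one hydrogen and a ring. That ring is five-membered and holds one oxygen atom. Partner A is `F[C:2]F`, which bears C2, and partner B is `C[C:7](C)=[CH:9]c1ccoc1`, which bears C7 and C9. As drawn, from left to right, this step is an addition of a singlet carbene to an alkene (cyclopropanation).

Two bonds form, C2-C7 and C2-C9, and both end on the same carbon, C2. C7-C9 drops to a single bond. The product holds a three-membered ring, with the two fluorine atoms on one ring carbon and the two methyl groups on its neighbour. The drawing leaves several things open. Do the two new bonds grow at one pace? Which partner gives electrons to the other? What does it cost to bend each partner into shape, how high is the barrier, and where does the step end?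

Look at the saddle point for the first answer. It shows lengths of 1.98 Å for C2-C7 and 2.52 Å for C2-C9 at the transition state. It also has a single imaginary frequency of 374i cm-1. A word on terms before going on. By bond order is meant the Wiberg bond order in the IAO basis, by charge the IAO charge, at B3LYP-D3(BJ)/def2-SVP. With that settled, how far has each new bond come? C2-C7 has covered 43% of the way to its product bond order at the transition state, and C2-C9 has covered 28% of the way to its product bond order. The path runs in one stage, and along the path C2-C9 lags behind C2-C7. The old double bond shows a bond order of 1.40 for C7-C9 at the transition state. Where does this place the saddle point between the two ends? On average the two forming bonds stand at 36% of their change in bond order, and this is an early transition state.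

Now the electrons. Between the two frontier gaps, the gap from the HOMO of partner A to the LUMO of partner B at B3LYP-D3(BJ)/def2-SVP, 7.8 eV, is larger than the gap from the HOMO of partner B to the LUMO of partner A at B3LYP-D3(BJ)/def2-SVP, 3.4 eV. As for the charge itself, partner B has given up 0.18 e of charge at the transition state, and partner A has taken up 0.18 e of charge at the transition state.

Next come the energies. From here on, read every energy as electronic energy at ωB97M-V/def2-TZVP on geometries from B3LYP-D3(BJ)/def2-SVP in the gas phase unless the sentence names something else, and every barrier as measured from the complex of the two partners. What does the bending cost each partner? The electronic distortion energy of partner A at B3LYP-D3(BJ)/def2-SVP in the gas phase, 1.2 kcal/mol, is smaller than that of partner B, 6.9 kcal/mol. Against that stands an electronic interaction energy of -9.1 kcal/mol between the two distorted partners at the transition state at B3LYP-D3(BJ)/def2-SVP in the gas phase. How high is the climb? The calculation gives a barrier of 10.7 kcal/mol in electronic energy above the complex of the two partners at ωB97M-V/def2-TZVP//B3LYP-D3(BJ)/def2-SVP in the gas phase. And where does the step end? It ends with a -45.4 kcal/mol reaction energy in electronic energy between the minima at the two ends of the path at ωB97M-V/def2-TZVP//B3LYP-D3(BJ)/def2-SVP in the gas phase.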